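The reactant `[H]/N=[C:9](\C)[CH2:5][N:8]=[O:4]` has a methylene carbon, C5, between two unsaturated groups. On one side C5 is bonded to the nitroso nitrogen N8, which is double-bonded to O4. On the other side it is bonded to the imine carbon C9, which bears a methyl group and a doubly bonded nitrogen carrying one hydrogen. In the product `[H]/N=[C:9](\C)[N+:8]([O-:4])=[CH2:5]` the imine carbon stands on N8, which has a formal positive charge, and O4 has a formal negative charge. Between the two drawings C9-N8 forms and C5-C9 breaks. C5-N8 rises to a double bond, and N8-O4 drops to a single bond. The three atoms C5, N8 and C9 make up the ring of reacting atoms at the transition state.

The forecaster pictured C9 bridging C5 and N8 with a partial bond to each. It reasoned that the pi system and the nitrogen lone pair of the imine group could stabilise such a bridged centre. It thought that O4 could take up negative charge as the new bond develops. The forecaster judged a neutral shift of a carbon group through three centres to be costly all the same, so the barrier was expected to be high. The forecaster thought the product the more stable side, so the saddle point should sit somewhat toward the reactant. From this it expected C5-C9 to be stretched but to keep some bonding, and it expected C9-N8 to be long. The forming bond should then have won less bond order than the breaking bond had given up.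

Bond orders (Wiberg, IAO basis) and IAO charges are ours, at B3LYP-D3(BJ)/def2-SVP on the geometries of the RGD1 data set. The saddle point and the energies are that set's own: electronic energies at B3LYP-D3/TZVP in the gas phase, each side as the set optimised it. The set assigned the saddle point to this reaction with a trained classifier, and it reports no path followed from it at a DFT level. The optimised saddle point has lengths of 1.84 Å for C9-N8 and 2.02 Å for C5-C9 at the transition state. For the forming bond, the forecast of 1.95 Å for C9-N8 came out 0.11 Å too long, which counts as a hit. The forecast of 1.90 Å for C5-C9 came out 0.12 Å too short, which counts as a hit. The bond orders show how much bonding each contact carries: C9-N8 with a bond order of 0.42 and C5-C9 with a bond order of 0.40. On how far each has come: C9-N8 has made 46% of its change in bond order, and C5-C9 has made 57% of its change in bond order. As to the comparison of these shares, the blind forecast that C5-C9 would be further along than C9-N8 at the transition state has the numbers leaning in its favour: they put C5-C9 ahead, though not by enough on every measure for a firm call. On the place of the saddle point between the two sides: on average the two forming and breaking bonds stand at 51% of their change in bond order at the transition state, and the transition state is central. The two bonds that stay in place appear as C5-N8 with a bond order of 1.33 at the transition state and N8-O4 with a bond order of 1.49. How high is the climb? The calculation finds a barrier above the reactant that comes to 44.6 kcal/mol. On this energy, the blind forecast of 40.0 kcal/mol for the barrier came out 4.6 kcal/mol too low. The comparison of the two sides comes out as a reaction energy of -5.2 kcal/mol. The way back meets a reverse barrier above the product that comes to 49.8 kcal/mol.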